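Let us start with what you can read straight off the drawing: `C[C:3](/[CH:10]=[CH:4]\[CH:7]=[C:1](\c1ccoc1)[CH:2]=[CH2:8])=[CH2:9]>>C/[C:3]1=[CH:10]/[CH:4]=[CH:7]\[C:1](c2ccoc2)=[CH:2]/[CH2:8][CH2:9]1`. What sits at the two ends of this chain? Each end is a methylene group, C8 at one end and C9 at the other. Now look one atom inward. C3, the neighbour of C9, carries a methyl group, while C2, the neighbour of C8, carries hydrogen. C1, bonded to C2, carries a furan ring.

What must change? C8-C9 is the new bond, so a ring of eight atoms closes. C8-C2, C1-C7, C4-C10 and C3-C9 each drop to a single bond, and C2-C1, C7-C4 and C10-C3 each rise to a double bond.

As drawn, from left to right, this step is an 8 pi electrocyclic ring closure of an octatetraene.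

The barrier is counted from the lowest conformer of the tetraene; the reactant end of the computed path is a coiled form of the chain that lies above that conformer, so a height counted from that end is smaller and is not the barrier of the reaction.

So how high is the barrier, and which number do you quote when one saddle point can carry several? How does each kind of energy place it?

Let us fix the ground first: energies are given in electronic energy at ωB97M-V/def2-TZVP//B3LYP-D3(BJ)/def2-SVP in the gas phase and a barrier is counted from the reactant at its lowest located minimum, unless something else is named. We begin with the bare figure, and the calculation arrives at a 13.7 kcal/mol barrier at ωB97M-V/def2-TZVP//B3LYP-D3(BJ)/def2-SVP in the gas phase, in electronic energy, above the reactant at its lowest located minimum. With zero-point energy included, you read a 13.6 kcal/mol barrier at ωB97M-V/def2-TZVP//B3LYP-D3(BJ)/def2-SVP in the gas phase, in electronic energy with zero-point energy, above the reactant at its lowest located minimum.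

What about enthalpy? The enthalpy of activation is the difference in enthalpy between the transition state and the reactant, taking in electronic, zero-point and thermal energy along with the pressure-volume term. For this step you find a 12.9 kcal/mol barrier at ωB97M-V/def2-TZVP//B3LYP-D3(BJ)/def2-SVP in the gas phase, in enthalpy, above the reactant at its lowest located minimum.

Free energy comes next, and here the saddle point stands at a 15.2 kcal/mol barrier at ωB97M-V/def2-TZVP//B3LYP-D3(BJ)/def2-SVP in the gas phase, in free energy (harmonic, 1 atm), above the reactant at its lowest located minimum. How does that compare with the bare electronic figure? At B3LYP-D3(BJ)/def2-SVP in the gas phase, free energy (harmonic, 1 atm) in place of electronic energy raises the barrier, counted from the reactant at its lowest located minimum, by 1.5 kcal/mol.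

What happens when you change the treatment of the low modes? The answer is a 14.5 kcal/mol barrier at ωB97M-V/def2-TZVP//B3LYP-D3(BJ)/def2-SVP in the gas phase, in free energy (low modes after Grimme, 1 atm), above the reactant at its lowest located minimum.

And the standard state? Taking the harmonic treatment, you have a 15.2 kcal/mol barrier at ωB97M-V/def2-TZVP//B3LYP-D3(BJ)/def2-SVP in the gas phase, in free energy (harmonic, 1 M), above the reactant at its lowest located minimum. Taking the low modes after Grimme, you have a 14.5 kcal/mol barrier at ωB97M-V/def2-TZVP//B3LYP-D3(BJ)/def2-SVP in the gas phase, in free energy (low modes after Grimme, 1 M), above the reactant at its lowest located minimum.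

Where does the step lead?

The step has a reaction energy of -26.5 kcal/mol at ωB97M-V/def2-TZVP//B3LYP-D3(BJ)/def2-SVP in the gas phase, in electronic energy, between the minima at the two ends of the path.

It also has a reaction energy of -23.3 kcal/mol at B3LYP-D3(BJ)/def2-SVP in the gas phase, in electronic energy, between the minima at the two ends of the path.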